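Which bonds have to be made and broken in `c1csc([C:6]#[CH:4])c1.C[B:1](C)[Cl:2]>>C[B:1](C)/[C:6](c1cccs1)=[CH:4]\[Cl:2]`? As drawn, from left to right, this step is a haloboration of an alkyne, boron and the halogen adding to one side over four centres. You need two new bonds, C6-B1 and C4-Cl2, and you lose one, B1-Cl2. What are the two molecules? One is `[CH:4]#[C:6]c1cccs1`, a five-membered thiophene ring carrying a terminal alkyne at the ring carbon next to sulfur. The other is `C[B:1](C)[Cl:2]`, a boron atom bearing two methyl groups and one chlorine atom. What sits at the reacting atoms? C6 is the inner alkyne carbon, and its other neighbour is that ring carbon. C4 is the outer alkyne carbon, and it carries one hydrogen. B1 has three neighbours: the two methyl carbons and Cl2. And what is new in the product, `C[B:1](C)/[C:6](=[CH:4]\[Cl:2])c1cccs1`? C6 now bears the dimethylboryl group beside the thiophene ring, C4 bears Cl2 beside its hydrogen, and the C6-C4 triple bond drops to a double bond. Gas phase, electronic energies, barriers from the separated molecules; the geometries come from B3LYP-D3(BJ)/def2-SVP. The barrier of this step: 17.4 kcal/mol at B3LYP-D3(BJ)/def2-SVP; 20.6 kcal/mol at ωB97M-V/def2-TZVP; the move, +3.2 kcal/mol. The class's own record, 53 steps computed alike: a median move of +4.2 kcal/mol, eight of ten from +2.6 kcal/mol to +4.9 kcal/mol: this step lies inside that span. For a next step computed alike expect the barrier at ωB97M-V/def2-TZVP within 1.6 kcal/mol of its barrier at B3LYP-D3(BJ)/def2-SVP plus the class's median: of the steps counted, eight of ten or more bear that out. Taken as it is, this step's barrier at B3LYP-D3(BJ)/def2-SVP misses the one at ωB97M-V/def2-TZVP by 3.2 kcal/mol; the sum with the median, 21.6 kcal/mol, is 1.0 kcal/mol off, within the allowance. This step does not belong to the 53 steps counted.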